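What barrier and what transition-state lengths does the calculation give for the step below, and how far off was a forecast made from the structures alone? The forecaster could see the structures, the bonds that change, the level, the medium and what was asked, and it could see no number of the calculation. The step as drawn is `C1(F)(F)CC(c2c(F)cccn2)(C1)CN([C:1]([O:4][C:9]([CH3:2])(C)C)=[O:8])c1ccc(nn1)-n1ncc(c1)C(=O)N>>[CH2:2]=[C:9](C)C.c1(nnc(cc1)-n1ncc(C(N)=O)c1)N(CC1(c2c(cccn2)F)CC(F)(C1)F)[C:1]([OH:8])=[O:4]`. In kind, the step is a loss of isobutene from a tert-butyl carbamate. C9 carries O4 and three carbons, among them C2, and H2 is bonded to C2. O4 is bonded to C1, and C1 also carries the carbonyl oxygen O8 and a nitrogen. O8-H2 forms, while C9-O4 and C2-H2 break.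

The forecaster pictured one concerted cyclic elimination with C9-O4 stretching far ahead of the proton transfer. It expected something close to a tight ion pair at the saddle point because the tertiary carbon C9 should stabilize positive charge well. The forecaster thought that the electron-poor ring on the nitrogen would make the carbamate a better leaving group. It also expected O8 to be a somewhat weaker base, which should slightly hinder proton capture. On balance it expected a small net lowering of the barrier against a simple alkyl carbamate. The forecaster reasoned that charge separation would get no stabilization in the gas phase. It judged that the entropy term should be small. From these grounds the forecaster concluded with one figure for the barrier. It pictured C9-O4 stretched far beyond a normal single bond, and it pictured H2 as shared between C2 and O8 in the transition structure.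

The geometries and energies rest on a neural network potential named OrbMol v2. The potential aims to copy ωB97M-V with def2-TZVPD. The electronic energies were corrected by a small network trained on similar steps at the potential's target DFT level. Counting starts at the reactant-side minimum, with gas-phase free energy (Grimme's treatment of low modes, 1 atm and 298 K). The step as drawn has an energy of reaction of 8.3 kcal/mol, between the two end minima, the products staying together as one complex. For the climb itself, the calculation shows a 35.5 kcal/mol barrier. The blind forecast of 36.0 kcal/mol for the barrier ended up 0.5 kcal/mol too high. The barrier rests on one initial conformer.

Now the geometry, beginning with the bond that loses H2. The optimised structures show C2-H2 at 1.09 Å at the reactant end of the path and C2-H2 measuring 1.25 Å at the transition state. Bond orders are Wiberg values, computed with GFN2-xTB. The bonds drawn as changing carry a C9-O4 bond order of 0.20 at the saddle, an O8-H2 bond order of 0.27 and a C2-H2 bond order of 0.55. Around C1 the saddle point has a C1-O8 bond order of 1.36 and an O4-C1 bond order of 1.44. The carbon skeleton of the alkene shows a C9-C2 bond order of 1.35.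

The breaking bond at O4 appears with C9-O4 at 1.47 Å at the reactant end and C9-O4 measuring 2.19 Å in the transition structure. The guess of 2.40 Å for C9-O4 ended up 0.21 Å too long. The new bond to H2 appears with O8-H2 of length 0.98 Å at the path's product end and O8-H2 measuring 1.41 Å in the transition state. The forecast of 1.33 Å for O8-H2 ended up 0.08 Å too short. The correction enters the electronic energy only, and the thermal terms are the potential's own.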